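`CC(=O)OC[CH2:8][C:4](=O)[N:5]=[N+:3]=[N-:9]>>CC(=O)OC[CH2:8][N:5]=[C:4]=O.[N:3]#[N:9]`

`CC(C)C[CH2:8][C:4](=O)[N:5]=[N+:3]=[N-:9]>>CC(C)C[CH2:8][N:5]=[C:4]=O.[N:3]#[N:9]`

The pair shown is made of two reactions of a single class: each time, from left to right as drawn, a Curtius rearrangement.

The acetoxymethyl member and the isobutyl member both change at one set of labelled atoms. Each left-hand side holds a single molecule, an acyl azide: the carbonyl carbon C4 is bonded to the methylene carbon C8 and to the azide chain of N5, N3 and N9, with a positive formal charge on N3 and a negative one on N9. Each right-hand side holds two molecules: an isocyanate, in which N5 is bonded to C8 and doubly to C4, and dinitrogen, made of N3 and N9. The right-hand side has the new bond C8-N5, which the left-hand side lacks. C8-C4 and N5-N3 are gone. C4-N5, single on the left, rises to a double bond, and N3-N9, double on the left, is triple on the right. The one group that is changed is the substituent on C8: the acetoxymethyl group in the acetoxymethyl member, the isobutyl group in the isobutyl member. On both sides it sits directly on C8, an atom whose bonds change: on the left C8 links it to C4, on the right to N5.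

Lower means more negative or less positive, and a lower member is named only where the two differ by more than 1.0 kcal/mol; the structures of reactants and products were optimised once, at B3LYP-D3(BJ)/def2-SVP, and their harmonic frequencies come from that level too; both reaction energies are defined alike: the difference between the separate, relaxed molecules of the two sides, with the left-hand side subtracted; the four reaction energies are computed at B3LYP-D3(BJ)/def2-SVP for the gas phase; zero-point correction means adding, for each molecule, the energy that its harmonic vibrations keep at absolute zero.

The acetoxymethyl member's reaction energy in electronic energy amounts to -44.5 kcal/mol, the isobutyl member's to -43.5 kcal/mol; with a difference of 1.0 kcal/mol no lower member is named.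

For the reaction energy in the zero-point-corrected energy the calculation returns -46.9 kcal/mol for the acetoxymethyl member and -45.8 kcal/mol for the isobutyl member; the difference comes to 1.1 kcal/mol, and the lower value belongs to the acetoxymethyl member.

The difference, the isobutyl member's reaction energy less the acetoxymethyl member's, is what a formal exchange would cost or give: the isobutyl member's reaction forwards together with the acetoxymethyl member's backwards.

The shifts from electronic energy to the zero-point-corrected energy are -2.4 kcal/mol (the acetoxymethyl member) and -2.3 kcal/mol (the isobutyl member); the difference was +1.0 kcal/mol and becomes +1.1 kcal/mol: a change of 0.1 kcal/mol.

Within the class (297 counted pairs from 203 reactions), signs aside, the median is 2.6 kcal/mol for a reaction energy's shift and 0.1 kcal/mol for a difference's change, and 0.2 kcal/mol bounds the change in eight pairs out of ten; for the 148 pairs that can be ranked in electronic energy, the ranking in the zero-point-corrected energy is the same in 138, reversed in none and too close to call in 10; this pair is one of the pairs counted for the class.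

In the case of one more pair from this class, the difference in electronic energy serves as the estimate in the zero-point-corrected energy, to within 0.2 kcal/mol eight times out of ten; the ranking is kept in 138 of 148 ranked pairs; a difference changes by 0.1 kcal/mol in the median, a reaction energy on its own shifts by 2.6 kcal/mol: at least twice as much; what is measured is the change of the kind of energy, not the error of the harmonic treatment.

The rule, applied to this pair, misses by 0.1 kcal/mol, within the 0.2 kcal/mol allowed; the call is too close in electronic energy; in the zero-point-corrected energy the lower reaction energy belongs to the acetoxymethyl member.

How often such an estimate holds was counted on some computed cases of the class; for further cases it may hold less often.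

B3LYP-D3(BJ)/def2-SVP puts the electronic reaction energies too high: on the same geometries ωB97M-V/def2-TZVP gives -53.3 kcal/mol for the acetoxymethyl member and -52.3 kcal/mol for the isobutyl member.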